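`C[C:6]1=[C:5](C(F)(F)F)[C@H:4]2[O:2][C:8](=O)[C@:7]1(Cl)[CH:11]=[CH:3]2>>O=[C:8]=[O:2].C[c:6]1[c:7](Cl)[cH:11][cH:3][cH:4][c:5]1C(F)(F)F`

`C[C:6]1=[C:5](C(F)(F)F)[C@H:4]2[O:2][C:8](=O)[C@:7]1(F)[CH:11]=[CH:3]2>>O=[C:8]=[O:2].C[c:6]1[c:7](F)[cH:11][cH:3][cH:4][c:5]1C(F)(F)F`

Taken from left to right as drawn, each of the two reactions is a retro-Diels-Alder loss of carbon dioxide from the bicyclic adduct of a 2-pyrone and an alkyne.

The single change between the two structures is the halogen on C7: chlorine in the chloro member, fluorine in the fluoro member. On the left-hand side of each reaction stands one bicyclic molecule. Its six-membered carbon ring runs through C3, C4, C5, C6, C7 and C11 and carries double bonds at C6-C5 and C11-C3. A bridge of O2 and the carbonyl carbon C8 links C4 to C7. On the right-hand side stand two molecules: carbon dioxide, made of C8, O2 and the carbonyl oxygen, and a substituted benzene whose ring consists of the same six carbons. Two bonds are gone, C7-C8 and C4-O2, the two links between the bridge and the carbon ring. No new bond joins atoms that were apart on the left-hand side. O2-C8 rises to a double bond in carbon dioxide. C7-C11, C7-C6, C3-C4 and C4-C5 gain double-bond character as bonds of the benzene ring, and C6-C5 and C11-C3 turn from double bonds into bonds of that ring. The halogen sits directly on C7, an atom whose bond to C8 breaks. On the right-hand side it stays on C7, now a benzene ring carbon between C6 and C11.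

Lower means more negative or less positive, and a lower member is named only where the two differ by more than 1.0 kcal/mol; at neither level is a structure relaxed again: reactants and products stand as optimised at B3LYP-D3(BJ)/def2-SVP; for both members the reaction energy is taken between the separate, relaxed molecules of the two sides, right-hand side less left-hand side; the reaction energies compared are electronic ones, for the gas phase. At M06-2X/def2-TZVP the chloro member shows a reaction energy of -50.1 kcal/mol, the fluoro member one of -48.9 kcal/mol; the difference comes to 1.2 kcal/mol, and the lower value belongs to the chloro member. For the reaction energy at ωB97M-V/def2-TZVP the calculation returns -46.7 kcal/mol for the chloro member and -45.8 kcal/mol for the fluoro member; with a difference of 0.9 kcal/mol no lower member is named. The difference, the fluoro member's reaction energy less the chloro member's, is itself a reaction energy: that of a formal exchange, the fluoro member's reaction run forwards and the chloro member's run backwards. The shifts from M06-2X/def2-TZVP to ωB97M-V/def2-TZVP are +3.4 kcal/mol (the chloro member) and +3.1 kcal/mol (the fluoro member); with its sign, the difference is +1.2 kcal/mol before and +0.9 kcal/mol after the change, 0.3 kcal/mol apart. Within the class (329 counted pairs from 247 reactions), one reaction energy shifts by 2.7 kcal/mol and a pair's difference by 0.2 kcal/mol (median sizes); in eight pairs out of ten the difference changes by 0.3 kcal/mol at most; of 245 pairs with a lower member at M06-2X/def2-TZVP, that member is still the lower at ωB97M-V/def2-TZVP in 231, the other one in none, and the call is too close in 14; the pairs counted for the class include this pair. If a further pair from the class is to be judged, the difference at M06-2X/def2-TZVP is kept as the estimate at ωB97M-V/def2-TZVP, with 0.3 kcal/mol either way covering eight cases out of ten; the ranking is kept in 231 of 245 ranked pairs; one reaction energy alone shifts by 2.7 kcal/mol in the median, at least double the 0.2 kcal/mol of a difference; what is measured is the change of level, not the error of either level. This pair: a change of 0.3 kcal/mol in the difference, within the 0.3 kcal/mol that covers eight pairs in ten; the ranking that can be given at M06-2X/def2-TZVP, with the chloro member lower, is too close to call at ωB97M-V/def2-TZVP.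

How often such an estimate holds was counted on some computed cases of the class; for further cases it may hold less often.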